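How high is the barrier that this ring has to cross? Turn to the drawing and find out what moves: `C(CCNC(=O)c1c(O)c2c(cccc2)n(c1=O)C)([N:4]1[CH2:5][CH2:3][N:6]([CH2:1]C)[CH2:2][CH2:7]1)=O`

No bond forms or breaks: this is a piperazine ring leaving its chair. Read the moving part off the labels: the ring runs C3-C5-N4-C7-C2-N6, and the bond N6-C3 closes it. N4 carries an acyl group, whose chain leads through an amide to the quinolone, and N6 carries an ethyl group through C1. C1 on N6 is equatorial in the starting chair. The neural network potential OrbMol v2 produced the energies and coordinates.

The forecaster first told the nitrogens apart: N4, carrying the acyl group, gave its lone pair to the carbonyl and sat almost planar, while N6 stayed pyramidal under its ethyl group. It then took an all-carbon ring of the same size as its reference and reasoned that this ring ought to climb less steeply, for torsions about carbon–nitrogen bonds were softer and the flattened N4 already held part of the distortion that the transition region required. Yet it judged that the amide kept C5 and C7 near its plane, so the ring probably flexed mainly on the C3-N6-C2 side, at the price of eclipsing across C3-C5 and C2-C7. The ethyl group, it thought, stayed pseudo-equatorial in the twist form and added little strain, though N6 might adjust somewhat. The quinolone side chain it treated as a spectator unless it folded, and a folded contact could only slightly help the end point. Any lost lone-pair arrangement at N6, together with the eclipsed ring bonds, convinced it that the product lay clearly above the chair.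

What did the calculation find? The potential mimics ωB97M-V with def2-TZVPD. The two minima are a chair and a boat-like form. The measure is gas-phase electronic energy, from the starting form. The calculation returns a barrier of 7.6 kcal/mol. One starting conformer underlies the barrier. Now hold the forecast against that figure. On the barrier the forecaster named 9.5 kcal/mol, which is 1.9 kcal/mol too high. And the end point? Counted from the start, the final form is 5.6 kcal/mol higher. The guess of 5.5 kcal/mol for the end minus the start was 0.1 kcal/mol too low. What keeps the ring in its end form? It sits behind a barrier of 2.0 kcal/mol for the way back. How does the ring change shape along the path? The total pucker of the ring reads 0.61 Å at the top, against 0.56 Å in the chair and 0.73 Å in the boat-like form. And what does N6 do? The sum of the three bond angles at N6 moves from about 335° through 332° at the top to about 335°. Other ways out of this chair, and the other chair, were not computed.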